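`C1[N:3]([CH:8]2CC2)[CH2:9]1`

The bonds change inside a ring of five atoms at the saddle point: H9, C9, N3, C8 and H8. The starting amine is `C1[N:3]([CH:8]2CC2)[CH2:9]1`, an aziridine whose nitrogen N3 carries a cyclopropyl group through C8. C8 holds the hydrogen H8, and the aziridine carbon C9, also bonded to N3, holds H9. The two hydrogens sit on the two carbons that flank the nitrogen.

In this step C9-H9 breaks and C8-H8 breaks, and H8-H9 forms, so the two hydrogens leave as `[H][H]`. What stays is `C1[N+:3](=[C:8]2CC2)[CH-:9]1`. As drawn, N3 now bears a positive charge and C9 a negative one, and C8-N3 rises to a double bond. Both three-membered rings are still there.

Before any energy, the convention: what follows is electronic energy at B3LYP-D3(BJ)/def2-SVP in the gas phase wherever nothing else is named, with each barrier counted from the minimum at the reactant end of the path. The saddle point and the minima on both sides of it were optimised there, and the other levels are single points on those geometries.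

How high is the climb to this five-membered ring of reacting atoms? What does each level make of it? For the climb the calculation gives a barrier of 90.3 kcal/mol in electronic energy above the minimum at the reactant end of the path at B3LYP-D3(BJ)/def2-SVP in the gas phase. With the next functional the calculation gives a barrier of 99.4 kcal/mol in electronic energy above the minimum at the reactant end of the path at M06-2X/def2-TZVP//B3LYP-D3(BJ)/def2-SVP in the gas phase. The third functional gives a barrier of 100.3 kcal/mol in electronic energy above the minimum at the reactant end of the path at ωB97M-V/def2-TZVP//B3LYP-D3(BJ)/def2-SVP in the gas phase.

What does the loss of the two hydrogens cost from one end of the path to the other? At the geometry's own level the calculation gives a reaction energy of 83.5 kcal/mol in electronic energy between the minima at the two ends of the path at B3LYP-D3(BJ)/def2-SVP in the gas phase. The second level gives a reaction energy of 90.2 kcal/mol in electronic energy between the minima at the two ends of the path at M06-2X/def2-TZVP//B3LYP-D3(BJ)/def2-SVP in the gas phase. The third gives a reaction energy of 93.1 kcal/mol in electronic energy between the minima at the two ends of the path at ωB97M-V/def2-TZVP//B3LYP-D3(BJ)/def2-SVP in the gas phase.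

How much does the barrier move when the level changes? By the calculation, going from B3LYP-D3(BJ)/def2-SVP to M06-2X/def2-TZVP//B3LYP-D3(BJ)/def2-SVP, in electronic energy in the gas phase, raises the barrier, counted from the minimum at the reactant end of the path, by 9.1 kcal/mol. Likewise, going from B3LYP-D3(BJ)/def2-SVP to ωB97M-V/def2-TZVP//B3LYP-D3(BJ)/def2-SVP, in electronic energy in the gas phase, raises the barrier, counted from the minimum at the reactant end of the path, by 10.0 kcal/mol.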